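`FC(F)(F)[C@H:8]([CH2:9][CH:4]=[CH2:1])[CH:2]=[CH2:5]>>FC(F)(F)/[CH:8]=[CH:2]/[CH2:5][CH2:1][CH:4]=[CH2:9]`

`CC(C)[C@@H:8]([CH2:9][CH:4]=[CH2:1])[CH:2]=[CH2:5]>>CC(C)/[CH:8]=[CH:2]/[CH2:5][CH2:1][CH:4]=[CH2:9]`

One class holds both reactions shown: taken from left to right as drawn, either one is a Cope rearrangement.

The trifluoromethyl member and the isopropyl member share the same six labelled carbons, C1, C2, C4, C5, C8 and C9, and the same set of bond changes among them, so one reading of the drawing serves for both. On the left-hand side of each stands one open-chain molecule with two double bonds at its ends, C1-C4 and C2-C5. C8 is the branch point: it carries a vinyl arm through C2 and an allyl arm through C9. On the right-hand side stands one open-chain isomer of that molecule. C1-C5 forms as a new bond, joining the two methylene ends of the left-hand side into neighbouring chain carbons, and C9-C8 breaks. C1-C4 and C2-C5 each drop to a single bond, while C4-C9 and C8-C2 each rise to a double bond. C9 is now the methylene end of the chain. The one group changed is the one on C8: trifluoromethyl in the trifluoromethyl member, isopropyl in the isopropyl member. On the left-hand side it sits directly on C8, the atom whose bond to C9 breaks. On the right-hand side it sits on C8 again, now a carbon of the C8-C2 double bond.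

The four numbers rest on the structures optimised at B3LYP-D3(BJ)/def2-SVP, on which the harmonic frequencies are computed at the same level; a reaction energy is, for both members, the difference between the reactant and the product, each at its lowest located minimum, left-hand side subtracted from right-hand side; what is compared throughout is the reaction energy at B3LYP-D3(BJ)/def2-SVP in the gas phase; lower means more negative or less positive, and a lower member is named only where the two differ by more than 1.0 kcal/mol; the conditions behind a free energy are an ideal gas at 1 atm for each molecule, and 298.15 K.

In electronic energy, 0.2 kcal/mol is computed as the reaction energy of the trifluoromethyl member, -2.6 kcal/mol as that of the isopropyl member; the isopropyl member's reaction energy is the lower of the two, by 2.8 kcal/mol.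

In free energy the reaction energy of the trifluoromethyl member is -0.2 kcal/mol and that of the isopropyl member -3.7 kcal/mol; the two differ by 3.5 kcal/mol, with the isopropyl member the lower.

Subtracting the trifluoromethyl member's reaction energy from the isopropyl member's gives the energy of a formal exchange: the isopropyl member's reaction forwards, the trifluoromethyl member's backwards.

From electronic energy to free energy, -0.4 kcal/mol is the shift of the trifluoromethyl member's reaction energy and -1.1 kcal/mol that of the isopropyl member's; that takes the difference from -2.8 kcal/mol to -3.5 kcal/mol: a change of 0.7 kcal/mol.

The count for this class covers 218 pairs built from 172 reactions: signs aside, the median is 0.6 kcal/mol for a reaction energy's shift and 0.7 kcal/mol for a difference's change, and 1.1 kcal/mol bounds the change in eight pairs out of ten; of 157 pairs with a lower member in electronic energy, that member is still the lower in free energy in 135, the other one in none, and the call is too close in 22; this pair is part of that count.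

For a pair of the class that was not counted, take the difference in free energy to be its value in electronic energy: within 1.1 kcal/mol of that value eight times out of ten; of the 157 ranked pairs the ranking survives in 135; single reaction energies are shifted no more than differences in this class: 0.6 kcal/mol against 0.7 kcal/mol in the median; the counts compare one setting with the other and give no verdict on the harmonic treatment.

This pair: a change of 0.7 kcal/mol in the difference, within the 1.1 kcal/mol that covers eight pairs in ten; in electronic energy as in free energy, the lower reaction energy belongs to the isopropyl member.

How often such an estimate holds was counted on some computed cases of the class; for further cases it may hold less often.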